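On seeing `O[c:8]1[nH:3][nH:1][c:6]1O` next to `[H]/[N:3]=[C:8](O)\[C:6](O)=[N:1]/[H]`, the forecaster thought of a four-membered ring that opens into an open chain with two carbon-nitrogen double bonds. The drawn structures show as much. In the reactant N1 and N3 are bonded to each other, N1 sits on C6, N3 sits on C8, and each of the two carbons carries a hydroxyl group. In the product the ring is gone. N1-N3 breaks. C6-N1 rises to a double bond, and C8-N3 rises to a double bond. C6-C8 drops to a single bond.

The forecaster reasoned that a single bond between two nitrogens is weak to begin with, and it thought that the lone pairs on the two neighbouring nitrogens would push against each other and weaken it further. The forecaster expected the product to be much the better off, with two new double bonds that each sit next to a hydroxyl group and next to each other. From that it expected a strongly energy-releasing step. For the barrier, the forecaster reasoned from the all-carbon ring of the same size, whose opening it thought to be clearly more demanding. A weaker breaking bond and a greater release of energy should bring the barrier down from that mark. The hydroxyl groups were thought to push electrons into the ring and to help the new double bonds, which should bring it down again. The forecaster argued that the nitrogen lone pairs could also take part and would ease the twisting that such an opening asks for.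

For the geometry, the forecaster reasoned that a step releasing so much energy should have a transition state that looks like the reactant. It expected the breaking distance to be shorter than in the all-carbon case, since it thought the bond between nitrogens shorter at the beginning and the transition state earlier.

The energies are electronic energies at B3LYP-D3/TZVP in the gas phase, each side as the set optimised it: the energies and the saddle point come from the RGD1 data set, which assigned the saddle point to this reaction with a trained classifier and reports no path followed from it at a DFT level. Ours are the bond orders (Wiberg, IAO basis) and the IAO charges, at B3LYP-D3(BJ)/def2-SVP on the set's geometries. The set lists the step the other way round, so the barrier at the set's level is counted from the set's energies of the saddle point and of the side told here as the reactant.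

The optimised saddle point, where the reacting atoms form a ring of four, has N1-N3 at 1.94 Å at the transition state. On this distance, the forecast of 1.95 Å for N1-N3 came out 0.01 Å too long, which counts as a hit. The bond orders there show N1-N3 with a bond order of 0.70 and C6-C8 with a bond order of 1.49. The two carbon-nitrogen bonds come as a pair, C6-N1 with a bond order of 1.19 and C8-N3 with a bond order of 1.19. Counted as a share, N1-N3 has made 30% of its change in bond order. That brings up the look of the transition state: the blind forecast that the transition state would be early holds: the saddle point is early.

Now the energies. The calculation gives a -63.5 kcal/mol reaction energy. The way back has an 87.5 kcal/mol reverse barrier above the product. For the ring opening itself the result is a barrier above the reactant that comes to 24.0 kcal/mol. The blind forecast of 17.0 kcal/mol for the barrier came out 7.0 kcal/mol too low.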